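`c1ccc(Cl)cc1-c1noc(C2CN(C2)C([N:2]2[CH2:1][C@@H:5]([O:7]C)[CH2:4][CH2:6][CH2:3]2)=O)n1`

A: Start with what hangs on the ring. C5 carries a methoxy group through O7, and N2 carries a urea carbonyl whose far nitrogen belongs to an azetidine. That azetidine bears an oxadiazole at the carbon opposite its nitrogen, and the oxadiazole bears a meta-chlorophenyl group. `c1ccc(Cl)cc1-c1noc(C2CN(C2)C([N:2]2[CH2:1][C@@H:5]([O:7]C)[CH2:4][CH2:6][CH2:3]2)=O)n1`

B: The moving part is the ring C5-C1-N2-C3-C6-C4. C1 and C3 flank N2, C1 also bonds to C5, and C6 and C4 are plain methylene carbons with no substituent. What happens here is a piperidine ring passing out of its chair.

A: The drawing leaves plenty open. Where does O7 sit at the start, and what shape does the ring reach?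

B: Behind both geometries and energies stands the neural network potential OrbMol v2. O7 on C5 is equatorial in the starting chair. A chair lies at the start and a twist-boat at the end.

A: And N2, with its urea carbonyl attached: does it stay pyramidal, or does it open out toward a planar arrangement along the way? Does the ring pucker deepen as well?

B: The sum of the three bond angles at N2 goes from about 350° in the chair to 358° at the top and to about 360° in the twist-boat. The ring's puckering amplitude goes from 0.56 Å in the chair to 0.59 Å at the top and to 0.75 Å in the twist-boat.

A: What stands behind those geometries?

B: The potential stands in for ωB97M-V with def2-TZVPD.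

A: Now the cost. How tall is the climb from the starting chair, and where does the ring land?

B: Gas-phase electronic energy is meant, measured from the starting minimum, where nothing else is named. The climb carries a barrier of 7.6 kcal/mol in electronic energy and a barrier of 8.1 kcal/mol in free energy at 298 K, Grimme's treatment of low modes. The barrier is that of a single initial conformer.

A: And the landing?

B: The second minimum sits 2.9 kcal/mol above the first in electronic energy. In free energy at 298 K, end minus start is 3.1 kcal/mol. The twist-boat faces a barrier of 4.7 kcal/mol in electronic energy for the way back.

A: Does the path continue to the other chair?

B: This is the first leg of a ring inversion; the way on to the other chair was not computed.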